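Question: which bonds change in `C=C[N:6]=[N+:7]=[N-:2].c1cncc(C[C:8]#[CH:3])c1>>C=C[n:6]1[n:7][n:2][cH:3][c:8]1Cc1cccnc1`, and what sits at the atoms that carry them?

The azide chain runs N6, N7, N2, with a vinyl group on N6, a formal positive charge on N7 and a formal negative charge on the end atom N2, which bears no substituent. In the alkyne, the end carbon C3 carries one hydrogen, and C8 carries a methylene group that links it to a pyridine ring, at the ring carbon meta to the ring nitrogen. The step drawn here, read from left to right, is a 1,3-dipolar cycloaddition of an azide to an alkyne.

Two bonds form, N6-C8 and N2-C3, and they close a neutral five-membered ring of N6, N7, N2, C3 and C8, a triazole. The vinyl and methylene substituents stand on the neighbouring ring atoms N6 and C8. N6-N7 and N7-N2, drawn double in the azide, and C8-C3, drawn triple in the alkyne, are all ring bonds in the product.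

Every structure stays as optimised in the gas phase; a solvent model changes the energy alone; barriers are told in electronic energy, at B3LYP-D3(BJ)/def2-SVP; each barrier stands above the separated molecules. From a conductor-like polarizable continuum model of acetonitrile to the SMD (solvation model based on density) continuum model of acetonitrile this step's barrier goes from 13.7 kcal/mol to 12.7 kcal/mol, a shift of -1.0 kcal/mol with the change of model. Across the 465 steps counted in this class, eight of ten shifts lie from -1.3 kcal/mol to -0.8 kcal/mol, around a median of -1.1 kcal/mol; this step belongs to those counted and lies within that span. With a further step of the class in view, the barrier in the SMD model of acetonitrile is estimated as the one in the conductor-like model of acetonitrile less 1.1 kcal/mol, the margin being 0.3 kcal/mol, the farthest that the span runs from its median; the margin is as wide as the shift scatters in the class and says nothing of a model's accuracy. With this step's own numbers the rule reads 13.7 kcal/mol less 1.1 kcal/mol, or 12.6 kcal/mol; the calculation in the SMD model of acetonitrile gives 12.7 kcal/mol; the two lie 0.1 kcal/mol apart, inside the margin; the barrier in the conductor-like model of acetonitrile, left as it is, lies 1.0 kcal/mol from the value computed in the SMD model of acetonitrile.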